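`C[C:6]1=[C:5](c2cccc(C#N)c2)[CH2:8]S[CH2:1]1>>C[c:6]1[c:5](-c2cccc(C#N)c2)[cH:8]s[cH:1]1.[H][H]`

`C[Si](C)(C)[C:5]1=[C:6](C)[CH2:1]S[CH2:8]1>>C[Si](C)(C)[c:5]1[c:6](C)[cH:1]s[cH:8]1.[H][H]`

The pair shown is made of two reactions of a single class: each time, from left to right as drawn, a loss of dihydrogen from a five-membered ring (a 1,4-elimination across the ring).

Both reactions start from the same kind of ring on the left-hand side: five members, one sulfur and four carbon atoms. C1 and C8 are the methylene carbons bonded to the sulfur, C5 and C6 are joined by a double bond, and C6 carries a methyl group. C1 holds H1 and C8 holds H8. The right-hand side of each reaction has two molecules: a thiophene ring with the substituents of the left-hand ring, and dihydrogen. The new bond is H8-H1. H8-C8 and C1-H1 are gone. Within the ring, C8-C5 and C6-C1 gain double-bond character, and C5-C6 drops to a single bond. These changes are the same in both reactions. The one group that is changed stands on C5. In the 3-cyanophenyl member it is a benzene ring bonded to C5 through a ring carbon, with a cyano group at the meta position. In the trimethylsilyl member it is a silicon atom bonded to C5 and carrying three methyl groups. On each side, the group sits on C5, an atom whose ring bonds change, and next to C8, which holds H8 on the left-hand side. C6 separates C5 from C1.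

The structures of reactants and products were optimised once, at B3LYP-D3(BJ)/def2-SVP, and their harmonic frequencies come from that level too; a difference of 1.0 kcal/mol or less is too close to call; above that, the lower reaction energy is the more negative or less positive one; both reaction energies are defined alike: the difference between the separate, relaxed molecules of the two sides, with the left-hand side subtracted; only the kind of energy changes; level and medium stay B3LYP-D3(BJ)/def2-SVP and the gas phase; the conditions behind a free energy are an ideal gas at 1 atm for each molecule, and 298.15 K; two product molecules have more free motion than the one reactant had, and only the free energy counts that gain of entropy. In electronic energy, 16.0 kcal/mol is computed as the reaction energy of the 3-cyanophenyl member, 14.4 kcal/mol as that of the trimethylsilyl member; the trimethylsilyl member's reaction energy is the lower of the two, by 1.6 kcal/mol. The 3-cyanophenyl member has a reaction energy of 1.9 kcal/mol in free energy, the trimethylsilyl member one of 0.0 kcal/mol; the trimethylsilyl member's reaction energy is the lower of the two, by 1.9 kcal/mol. The difference, the trimethylsilyl member's reaction energy less the 3-cyanophenyl member's, is what a formal exchange would cost or give: the trimethylsilyl member's reaction forwards together with the 3-cyanophenyl member's backwards. From electronic energy to free energy, -14.1 kcal/mol is the shift of the 3-cyanophenyl member's reaction energy and -14.4 kcal/mol that of the trimethylsilyl member's; the difference was -1.6 kcal/mol and becomes -1.9 kcal/mol: a change of 0.3 kcal/mol. From 215 reactions of this class 247 pairs were formed and counted: one reaction energy shifts by 14.7 kcal/mol and a pair's difference by 0.2 kcal/mol (median sizes); in eight pairs out of ten the difference changes by 0.4 kcal/mol at most; ranking is possible in electronic energy for 97 pairs: in free energy the ranking comes out the same in 79, opposite in none, too close to call in 18; the pairs counted for the class include this pair. If a further pair from the class is to be judged, the difference in electronic energy serves as the estimate in free energy, to within 0.4 kcal/mol eight times out of ten; the lower member stays the lower in 79 of 97 pairs that can be ranked; one reaction energy alone shifts by 14.7 kcal/mol in the median, at least double the 0.2 kcal/mol of a difference; agreement between the two settings is counted; the accuracy of the harmonic treatment is a separate matter. This pair: a change of 0.3 kcal/mol in the difference, within the 0.4 kcal/mol that covers eight pairs in ten; the trimethylsilyl member stays the lower member, in electronic energy and in free energy.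

How often such an estimate holds was counted on some computed cases of the class; for further cases it may hold less often.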